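`C=[C:2]([O:9]C)/[C:6](N)=[CH:5]/N`

Bonds to keep straight: C5-O9 forms and C2-O9 breaks, so the methoxy group leaves C2 and ends up on C5. The starting material is `C=[C:2]([O:9]C)/[C:6](N)=[CH:5]/N` and the product is `C=[C:2]=[C:6](N)[CH:5](N)[O:9]C`. In the reactant O9 sits on C2, C2 is joined to C6, and C6 is double-bonded to C5, which carries an amino group. While the oxygen shifts, C6-C5 drops to a single bond and C2-C6 rises to a double bond. C2 keeps its double bond to the terminal methylene carbon, so in the product C2 holds two double bonds, and C5 now carries a hydrogen, an amino group and the methoxy group.

Note on shape: at the saddle point the reacting atoms C2, C6, C5 and O9 form a ring of four atoms.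

The saddle point and the minima on both sides were optimised at B3LYP-D3(BJ)/def2-SVP; the remaining levels are single points on those structures. Questions for myself: how high is the climb for this oxygen shift at the level of the optimisation? What do the single-point levels give for it? By how much does each one differ from the starting value?

Convention before any number: energies are given in electronic energy at B3LYP-D3(BJ)/def2-SVP in the gas phase, unless something else is named, and a barrier is counted from the minimum at the reactant end of the path.

Barriers, all four levels in one go: keeping the structures of the saddle point and of the minima on both sides as B3LYP-D3(BJ)/def2-SVP gave them, the barrier in electronic energy above the minimum at the reactant end of the path in the gas phase is 68.5 kcal/mol at B3LYP-D3(BJ)/def2-SVP, 68.6 kcal/mol at B3LYP/def2-SVP, 75.5 kcal/mol at M06-2X/def2-TZVP and 70.8 kcal/mol at ωB97M-V/def2-TZVP.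

Reaction energies next, same order of levels. The optimisation level has a reaction energy of 24.5 kcal/mol in electronic energy between the minima at the two ends of the path at B3LYP-D3(BJ)/def2-SVP in the gas phase. Leaving off the dispersion term, I get a reaction energy of 24.3 kcal/mol in electronic energy between the minima at the two ends of the path at B3LYP/def2-SVP//B3LYP-D3(BJ)/def2-SVP in the gas phase. Then comes a reaction energy of 22.4 kcal/mol in electronic energy between the minima at the two ends of the path at M06-2X/def2-TZVP//B3LYP-D3(BJ)/def2-SVP in the gas phase. The fourth entry is a reaction energy of 21.7 kcal/mol in electronic energy between the minima at the two ends of the path at ωB97M-V/def2-TZVP//B3LYP-D3(BJ)/def2-SVP in the gas phase.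

Now the shifts of the barrier, one per single-point level. Set against B3LYP-D3(BJ)/def2-SVP, B3LYP/def2-SVP//B3LYP-D3(BJ)/def2-SVP moves the barrier, counted from the minimum at the reactant end of the path, by 0.1 kcal/mol, which counts as about the same, both in electronic energy in the gas phase. Set against B3LYP-D3(BJ)/def2-SVP, M06-2X/def2-TZVP//B3LYP-D3(BJ)/def2-SVP raises the barrier, counted from the minimum at the reactant end of the path, by 7.0 kcal/mol, both in electronic energy in the gas phase. Set against B3LYP-D3(BJ)/def2-SVP, ωB97M-V/def2-TZVP//B3LYP-D3(BJ)/def2-SVP raises the barrier, counted from the minimum at the reactant end of the path, by 2.3 kcal/mol, both in electronic energy in the gas phase.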